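What the forecaster could see was the drawn reaction, `CO[C:5](C[CH:6](C)[CH2:2][OH:3])=[O:4]>>CO[C:5]1([OH:4])C[CH:6]1C.[O:3]=[CH2:2]`, the list of bonds that change, and the level and medium of the calculation. What it could not see was any number: no distance, no bond order, no energy. The case is worth setting out item by item.

The structures themselves say this much. The reactant `CO[C:5](=[O:4])C[CH:6](C)[CH2:2][OH:3]` is an open chain with a methyl ester group and a hydroxyl group. The products are `CO[C:5]1([OH:4])C[CH:6]1C`, a three-membered ring whose carbon C5 bears a methoxy group and a hydroxyl group, and `[CH2:2]=[O:3]`. Between reactant and products C6-C5 forms, O4-H3 forms, C6-C2 breaks and O3-H3 breaks. The reacting atoms C5, O4, H3, O3, C2 and C6 make up a ring of six atoms at the transition state.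

The forecaster reasoned that the new carbon-carbon bond has to be made inside a three-membered ring, which it thought would be costly. It judged the ester carbonyl carbon to be a poor partner for an incoming carbon, and it judged the carbonyl oxygen to be a poor acceptor for the hydrogen. It thought that C6 would gain no stabilisation as its bond to C2 loosened. From these points the forecaster concluded that the barrier should be very high and that the products should lie well above the reactant. The forecaster inferred that the transition state should therefore look like the ring product and be late. It expected C6-C2 to be largely broken there. It also expected the hydrogen transfer to be well advanced, since the oxygen of the departing fragment should have little reason to keep H3 once C6-C2 was going.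

The geometry of the saddle point comes next. The calculation gives 1.92 Å for C6-C5 and 1.05 Å for O4-H3 and 2.27 Å for C6-C2 and 1.42 Å for O3-H3 at the transition state. For the electronic side a convention is needed: the charges are IAO charges and the bond orders are of Wiberg's kind, in the IAO basis, at B3LYP-D3(BJ)/def2-SVP on the data set's geometries. By these measures the two breaking bonds compare as follows: the bond order of C6-C2 at the transition state, 0.35, is larger than that of O3-H3, 0.25. For the two forming bonds, the bond order of C6-C5 at the transition state, 0.46, is smaller than that of O4-H3, 0.61. The two carbon-oxygen bonds of the six-atom ring change as well, and the calculation gives a C2-O3 bond order of 1.52 at the transition state and a C5-O4 bond order of 1.21. On how far each forming bond has come: C6-C5 has made 48% of its change in bond order, and O4-H3 has made 70% of its change in bond order. For the breaking bonds, C6-C2 has made 64% of its change in bond order, and O3-H3 has made 70% of its change in bond order. For the hydrogen and its two oxygen atoms, O3-H3 and O4-H3 are about equally far along at the transition state. As an overall figure, on average the four forming and breaking bonds stand at 63% of their change in bond order at the transition state, and the calculation gives a synchronicity of 0.92 at the transition state.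

The charges at the two carbon atoms that join are also available: the calculation gives C6 with a charge of -0.19 e at the transition state and C5 with a charge of 0.47 e.

The question of height remains. For what follows, energies are given in electronic energy at B3LYP-D3/TZVP in the gas phase, unless something else is named, and a barrier is counted from the reactant as the data set optimised it on its own. The saddle point and the energies, at B3LYP-D3/TZVP, come from the RGD1 data set, which assigned the saddle point to this reaction with a trained classifier and reports no path followed from it at a DFT level; ours, on the data set's geometries, are the bond orders and charges, at B3LYP-D3(BJ)/def2-SVP. What is and is not shown about the tie between this saddle point and the two sides is contained in that statement. The calculation gives a barrier in electronic energy at B3LYP-D3/TZVP in the gas phase (above the reactant as the data set optimised it on its own) that comes to 73.8 kcal/mol. For the balance between the two sides it gives a reaction energy in electronic energy at B3LYP-D3/TZVP in the gas phase (between the molecules of the two sides, each as the data set optimised it on its own) that comes to 57.8 kcal/mol. For the back reaction there remains a 16.0 kcal/mol reverse barrier in electronic energy at B3LYP-D3/TZVP in the gas phase (above the separate products, each as the data set optimised it on its own).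

The verdicts can now be taken one at a time. On the character of the saddle point: the blind forecast that the transition state would be late holds: this is a late transition state. On the breaking carbon-carbon bond: the blind forecast of 2.20 Å for C6-C2 at the transition state was 0.07 Å too short, which counts as a hit. On the breaking bond to hydrogen: the forecast of 1.30 Å for O3-H3 was 0.12 Å too short, which counts as a hit. On the barrier: the blind forecast of 62.0 kcal/mol for the barrier in electronic energy at B3LYP-D3/TZVP in the gas phase (above the reactant as the data set optimised it on its own) was 11.8 kcal/mol too low.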